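How far apart do two kinds of calculation place the barrier when these two ketenes combine, and what can I allow for on a next step of the same class?

Begin with the groups on the reacting atoms, as drawn: `CC(C)[C:6](C)=[C:3]=O.CO[C:2](C)=[C:4]=O>>CO[C@:2]1(C)[C:3](=O)[C@:6](C)(C(C)C)[C:4]1=O`. As drawn, from left to right, this step is a [2+2] cycloaddition of two ketenes to a cyclobutane-1,3-dione.

Take the molecules one at a time. In `CC(C)[C:6](C)=[C:3]=O`, C6 carries a methyl group and an isopropyl group, and a double bond joins it to C3, the ketene carbon that bears the oxygen. In `CO[C:2](C)=[C:4]=O`, C2 carries a methoxy group and a methyl group, and a double bond joins it to C4, which bears the oxygen of that molecule. C6 and C2 are the substituted ends of the two ketenes, each with two groups and no hydrogen, while C3 and C4 have no group beyond their oxygen.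

Now pair up the atoms. Two bonds form, and each links the substituted end of one molecule to the oxygen-bearing carbon of the other. C6-C4 is one new bond, and C3-C2 is the other. C6-C3 drops to a single bond, and C2-C4 drops to a single bond. The carbon-oxygen double bonds at C3 and C4 stay as drawn.

The product, `CO[C@:2]1(C)[C:3](=O)[C@:6](C)(C(C)C)[C:4]1=O`, has a new ring of four carbons, running C2, C3, C6, C4 and back to C2. C3 and C4 are its two carbonyl carbons, and C2 and C6 are stereocentres, drawn with defined configuration: C2 bears the methoxy and methyl groups, C6 the methyl and isopropyl groups.

Barriers from the separated molecules, in electronic energy, in the gas phase, on geometries optimised at B3LYP-D3(BJ)/def2-SVP. This step's barrier is 5.7 kcal/mol at B3LYP-D3(BJ)/def2-SVP and 10.4 kcal/mol at ωB97M-V/def2-TZVP: it moves by +4.7 kcal/mol. That move has a median of +4.6 kcal/mol in its class (99 steps computed alike) and runs from +3.6 kcal/mol to +5.9 kcal/mol in eight of ten: this step lies inside that span. The barrier at B3LYP-D3(BJ)/def2-SVP with the class's median added came within 1.3 kcal/mol of the barrier at ωB97M-V/def2-TZVP in eight of ten or more of these steps: allow for as much on a next step of the class. On this step itself 5.7 kcal/mol with the median added gives 10.3 kcal/mol, 0.1 kcal/mol from the 10.4 kcal/mol at ωB97M-V/def2-TZVP: within that allowance.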